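The bonds to make and break come off this drawing: `C[C:4](C)=[S+:7][O-:5].FC(F)[C:6]#[CH:8]>>C[C:4]1(C)[S:7][O:5][C:6](C(F)F)=[CH:8]1`. Two bonds have to be made, C4-C8 and O5-C6. None is broken outright in the drawing. C4-S7 drops to a single bond. C8-C6 is a triple bond on the left and a double bond on the right.

Now the atoms, one at a time. One partner is `C[C:4](C)=[S+:7][O-:5]`. C4 carries two methyl groups and is double-bonded to S7. S7 holds the formal plus charge. O5 is bonded to S7 and holds the formal minus charge. That gives me a three-atom chain with C4 and O5 as its ends. The other partner is `[CH:8]#[C:6]C(F)F`. C6 carries the difluoromethyl group, and C8 carries one hydrogen. The two ends of the chain go to C8 and C6.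

On the right I read `C[C:4]1(C)[CH:8]=[C:6](C(F)F)[O:5][S:7]1`. Its ring has five members: C4, S7, O5, C6 and C8. C4 still carries both methyl groups. C6 still carries the difluoromethyl group. S7 and O5 are uncharged in this drawing.

The step drawn here, read from left to right, is a 1,3-dipolar cycloaddition of a sulfine (a thiocarbonyl oxide) to an alkyne.

Three things are open. Where along the path does the transition state lie? How high is it? Do the two new bonds change together or one after the other? I leave these open and walk the path from the reactant end.

I need my terms in place now. The level is B3LYP-D3(BJ)/def2-SVP in the gas phase and the energies are given in electronic energy, unless something else is named; a barrier is counted from the complex of the two partners. Bond orders are Wiberg bond orders in the IAO basis.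

I go to the two gaps that must close, C4 to C8 and O5 to C6, and I take their lengths and bond orders near the start of the stretch. At 2% of the stretch of the path in which the bonds change the electronic energy at B3LYP-D3(BJ)/def2-SVP in the gas phase is 11.5 kcal/mol above the complex of the two partners, with C4-C8 at 2.64 Å (bond order 0.05), O5-C6 at 2.51 Å (0.06).

Next I go to the top of the climb. Where is it? The transition state lies at 38% of the stretch of the path in which the bonds change. Judged by how far the bond changes have come, the transition state is early.

How high is it? The calculation gives a 20.8 kcal/mol barrier in electronic energy above the complex of the two partners at B3LYP-D3(BJ)/def2-SVP in the gas phase. Beside it stands a 26.9 kcal/mol barrier in electronic energy above the complex of the two partners at ωB97M-V/def2-TZVP//B3LYP-D3(BJ)/def2-SVP in the gas phase.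

Now the two new bonds. Do they change together or one after the other? C4-C8 is half changed at 48% of the stretch of the path in which the bonds change, and O5-C6 is half changed at 56% of that stretch.

And the profile as a whole? The path has a single stage.

Past the saddle point I look at the same two gaps once more. At 75% of the stretch of the path in which the bonds change the electronic energy at B3LYP-D3(BJ)/def2-SVP in the gas phase is 6.4 kcal/mol below the complex of the two partners, with C4-C8 at 1.79 Å (bond order 0.85), O5-C6 at 1.73 Å (0.78). At 75% of that stretch the path is not yet at its end: the energy there lies 47.4 kcal/mol above the minimum at the product end of the path. The computed step comes with a reaction energy of -53.8 kcal/mol in electronic energy between the minima at the two ends of the path at B3LYP-D3(BJ)/def2-SVP in the gas phase. Oxidised sulfur needs a larger basis than def2-SVP. This step's reaction energy is better taken from ωB97M-V/def2-TZVP, which on the same geometries gives -45.7 kcal/mol.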